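Here is the step as drawn: `Fc1cccc([N:5]=[N+:8]=[N-:3])c1.C[CH:9]=[CH2:7]>>C[C@@H:9]1[N:5](c2cccc(F)c2)[N:8]=[N:3][CH2:7]1`. Start with what sits on the reacting atoms. In the azide, N5 carries the aryl ring, whose fluorine stands meta to the nitrogen chain, N8 is the middle nitrogen, and N3 is the bare end of the chain. In the alkene, C9 carries the methyl group and one hydrogen, while C7 is the unsubstituted methylene end. The new bonds are N5-C9 and N3-C7, so the methyl-bearing carbon ends up on the aryl-bearing nitrogen. C9-C7 drops to a single bond, and N5-N8 drops to a single bond. The product is a five-membered ring of three nitrogens and two carbons. The step drawn here, read from left to right, is a 1,3-dipolar cycloaddition of an azide to an alkene.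

A chemist planning this reaction wants one figure for the barrier, and three questions come with it. How high is the climb? From what point is it counted? Does the figure stay put when the same structures are treated by another method or placed in another medium?

Take the height and the starting point together: here the level is ωB97M-V/def2-TZVP//B3LYP-D3(BJ)/def2-SVP in the gas phase, energies are told in electronic energy and a barrier is measured from the separated molecules, save where something else is named. The calculation gives a barrier of 18.8 kcal/mol above the separated molecules, in electronic energy at ωB97M-V/def2-TZVP//B3LYP-D3(BJ)/def2-SVP in the gas phase. But the two molecules can also meet in a complex, a minimum at the reactant end of the path, and that minimum is a second place to start the count. From there the same saddle point carries a barrier of 23.2 kcal/mol above the complex of the two partners, in electronic energy at ωB97M-V/def2-TZVP//B3LYP-D3(BJ)/def2-SVP in the gas phase. The gap between these two starting points is a number in its own right. Counted from the complex of the two partners the barrier in electronic energy at B3LYP-D3(BJ)/def2-SVP in the gas phase is 5.5 kcal/mol higher than counted from the separated molecules. The depth of the complex is no sharp number here: in a double-zeta basis close partners borrow each other's basis functions, and that lowers both the complex and the transition state by a few kcal/mol against the separated molecules.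

Now keep the structures and change only the method. In the calculation, one set of structures, the saddle point and the minima on both sides as optimised at B3LYP-D3(BJ)/def2-SVP, gives a barrier in electronic energy above the separated molecules in the gas phase of 12.5 kcal/mol at B3LYP-D3(BJ)/def2-SVP, 12.4 kcal/mol at PBE0-D3(BJ)/def2-SVP, 20.2 kcal/mol at ωB97X-D/def2-TZVP and 18.8 kcal/mol at ωB97M-V/def2-TZVP. Each of the other methods can then be held against the one used for the geometry. Set against B3LYP-D3(BJ)/def2-SVP, PBE0-D3(BJ)/def2-SVP//B3LYP-D3(BJ)/def2-SVP moves the barrier, counted from the separated molecules, by 0.1 kcal/mol: the two values count as about the same; both barriers are in electronic energy in the gas phase. Set against B3LYP-D3(BJ)/def2-SVP, ωB97X-D/def2-TZVP//B3LYP-D3(BJ)/def2-SVP raises the barrier, counted from the separated molecules, by 7.7 kcal/mol; both barriers are in electronic energy in the gas phase.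

Last comes the medium, with two continuum models for each of two solvents. At B3LYP-D3(BJ)/def2-SVP, in electronic energy, a conductor-like polarizable continuum model of acetonitrile in place of the gas phase moves the barrier, counted from the separated molecules, by 0.7 kcal/mol: the two values count as about the same, and at B3LYP-D3(BJ)/def2-SVP, in electronic energy, the SMD (solvation model based on density) continuum model of acetonitrile in place of the gas phase moves the barrier, counted from the separated molecules, by 0.6 kcal/mol: the two values count as about the same. At B3LYP-D3(BJ)/def2-SVP, in electronic energy, a conductor-like polarizable continuum model of toluene in place of the gas phase moves the barrier, counted from the separated molecules, by 0.4 kcal/mol: the two values count as about the same, and at B3LYP-D3(BJ)/def2-SVP, in electronic energy, the SMD (solvation model based on density) continuum model of toluene in place of the gas phase moves the barrier, counted from the separated molecules, by 0.7 kcal/mol: the two values count as about the same.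

Where does the step lead, once the ring has closed? The path shows a -23.3 kcal/mol reaction energy between the minima at the two ends of the path, in electronic energy at B3LYP-D3(BJ)/def2-SVP in the gas phase. The ring product also shows a -27.1 kcal/mol reaction energy between the minima at the two ends of the path, in electronic energy at ωB97M-V/def2-TZVP//B3LYP-D3(BJ)/def2-SVP in the gas phase.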